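The diene `[CH2:5]=[CH:4]/[CH:8]=[CH:9]/F` carries fluorine on C9 and ends in a methylene carbon, C5. One partner is the aldehyde `[O:2]=[CH:3]c1ccccc1Cl`, in which the carbonyl carbon C3 bears a 2-chlorophenyl group. The reaction as drawn is `F/[CH:9]=[CH:8]/[CH:4]=[CH2:5].Clc1ccccc1[CH:3]=[O:2]>>F[C@@H:9]1[CH:8]=[CH:4][CH2:5][O:2][C@@H:3]1c1ccccc1Cl`. Two bonds form, C9-C3 and C5-O2, and a six-membered ring closes. Along the way C3-O2, C4-C5 and C8-C9 drop to single bonds and C8-C4 rises to a double bond. The other member keeps the same diene and takes the aldehyde `[O:2]=[CH:3]C(F)F`, in which C3 bears a difluoromethyl group. The one change sits directly on an atom that gains a bond, and it stands one bond away from O2, the atom that gains the other new bond.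

From the structures one would expect the difluoromethyl group to pull electron density strongly away from C3 through the sigma framework. That pull should lower the empty carbonyl orbital and should make C3 a good acceptor for the diene terminus. The forecaster reasoned that the aryl ring would be conjugated with the carbonyl and that this conjugation would have to be given up as the new bond forms. The forecaster expected the chlorine to act through the ring and to activate C3 more weakly than the two fluorines. The forecaster concluded that the difluoromethyl member would have the lower barrier by a clear gap. The level is ωB97M-V/def2-TZVP//B3LYP-D3(BJ)/def2-SVP in the gas phase, the energies are given in electronic energy and a barrier is counted from the separated molecules, unless something else is named. The blind forecast that the difluoromethyl member would have the lower barrier holds: the barrier in electronic energy above the separated molecules at ωB97M-V/def2-TZVP//B3LYP-D3(BJ)/def2-SVP in the gas phase for the 2-chlorophenyl member, 25.7 kcal/mol, is higher than that for the difluoromethyl member, 22.4 kcal/mol. On the size of the difference, the blind forecast of 5.0 kcal/mol for the gap by which the difluoromethyl member would lie below the other, both barriers taken in electronic energy above the separated molecules at ωB97M-V/def2-TZVP//B3LYP-D3(BJ)/def2-SVP in the gas phase, came out 1.7 kcal/mol too large, which counts as a hit. From one member to the other, the barrier in electronic energy above the separated molecules at ωB97M-V/def2-TZVP//B3LYP-D3(BJ)/def2-SVP in the gas phase of the difluoromethyl member lies 3.3 kcal/mol below that of the 2-chlorophenyl member.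

The saddle points come next. Both transition states are endo, and in each the reacting atoms form a ring of six. The change stands on C3. The bond to ask about next is C9-C3, the new bond at that atom. C9-C3 at the transition state of the difluoromethyl member, 2.02 Å, is shorter than that bond at the transition state of the 2-chlorophenyl member, 2.12 Å. How far has that bond come? By bond order is meant the Wiberg bond order in the IAO basis, at B3LYP-D3(BJ)/def2-SVP. On that measure, the share of its change in bond order that C9-C3 has made at the transition state of the 2-chlorophenyl member, 43%, and that at the transition state of the difluoromethyl member, 47%, are about the same. The other new bond joins O2 to C5. C5-O2 at the transition state of the difluoromethyl member, 2.08 Å, is longer than that bond at the transition state of the 2-chlorophenyl member, 1.92 Å. In bond order, the share of its change in bond order that C5-O2 has made at the transition state of the 2-chlorophenyl member, 45%, is larger than that at the transition state of the difluoromethyl member, 34%. Read within one member, C5-O2 and C9-C3 are about equally far along at the transition state of the 2-chlorophenyl member. For the place of the saddle point along the path, the transition state is central in both members.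

Where the step ends is a separate question. The reaction energy in electronic energy between the separate, relaxed molecules of the two sides at ωB97M-V/def2-TZVP//B3LYP-D3(BJ)/def2-SVP in the gas phase for the difluoromethyl member, -33.4 kcal/mol, is lower than that for the 2-chlorophenyl member, -26.3 kcal/mol. A second pair of barriers stands beside the first: the barrier in electronic energy above the separated molecules at B3LYP-D3(BJ)/def2-SVP in the gas phase for the difluoromethyl member, 15.5 kcal/mol, is lower than that for the 2-chlorophenyl member, 19.9 kcal/mol. How does the barrier go with the C5-O2 distance at the transition state?

In this pair the lower barrier in electronic energy above the separated molecules at ωB97M-V/def2-TZVP//B3LYP-D3(BJ)/def2-SVP in the gas phase goes with the longer C5-O2 distance at the transition state.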